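What sits on the reacting atoms, straight off the drawing: `c1cc([C:4]([CH:10]=[C:5]=[O:2])=[O:3])co1.CO[C:1]#[CH:6]>>CO[c:1]1[o:3][c:4](-c2ccoc2)[cH:10][c:5](=[O:2])[cH:6]1`. The alkyne `CO[C:1]#[CH:6]` is terminal. C1 carries a methoxy group, bonded through its oxygen, and C6 carries one hydrogen. So the two alkyne carbons are different ends: one has an oxygen substituent, the other has none. In the other molecule, `c1cc([C:4]([CH:10]=[C:5]=[O:2])=[O:3])co1`, the ketene unit runs O2, C5, C10. C5 is the central ketene carbon and bears no hydrogen. C10 bears one hydrogen and links the ketene unit to C4. C4 is a ketone carbon: O3 is its carbonyl oxygen, and its remaining substituent is a furan ring, attached through a ring carbon that has no bond to the ring oxygen. So O3 and C5 are the two ends of a four-atom stretch, O3, C4, C10, C5, and the alkyne supplies the two atoms that bridge them.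

The step drawn here, read from left to right, is a [4+2] cycloaddition of an alpha-oxoketene with an alkyne to a 4H-pyran-4-one.

Now the bookkeeping for the step. Two bonds form, O3-C1 and C5-C6: the ketone oxygen goes to the methoxy-bearing carbon, and the central ketene carbon goes to the hydrogen-bearing alkyne carbon. Nothing breaks outright; the remaining changes are changes of order along the chain. O3-C4 drops to a single bond. C4-C10 rises to a double bond. C10-C5 drops to a single bond. C1-C6, a triple bond in the alkyne, ends as a double bond in the ring.

Closing those two bonds gives the six-membered ring of `CO[c:1]1[cH:6][c:5](=[O:2])[cH:10][c:4](-c2ccoc2)[o:3]1`; going round it, the atoms are O3, C1, C6, C5, C10, C4. Checking the substituents in the product: the methoxy group stays on C1, which now sits next to the ring oxygen O3. C6 keeps its hydrogen and is bonded to C5. C5 carries O2 as a carbonyl oxygen and stands between C6 and C10. C10 keeps its hydrogen. C4 keeps the furan ring and is bonded to O3. So O3 goes from carbonyl oxygen to ring oxygen, flanked by the methoxy-bearing carbon on one side and the furan-bearing carbon on the other. The furan ring itself comes through the step as drawn.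

A bond's progress is the share made of its change in Wiberg bond order from end to end of the path; the energies, electronic, in the gas phase, at B3LYP-D3(BJ)/def2-SVP, count from the complex of the two partners. The barrier comes to 9.4 kcal/mol, the reaction energy to -68.1 kcal/mol. The saddle point in numbers: O3-C1 2.65 Å (bond order 0.03) and C5-C6 2.11 Å (bond order 0.30). The 244 steps of its class, computed alike, have a median of 24% for how far the two forming bonds have come at the saddle point, and eight of ten lie between 15% and 27%; here it is 15% on the mean: this step lies at the lower edge of that span, within a point of its end. These steps split at their median reaction energy, -58.4 kcal/mol: the more downhill half has its saddle points at a median of 23%, the other half at 25%: in this class the bonds have come less far at the saddle points of the more downhill steps; this step is of the more downhill half. Its class beside two others computed alike, in the order of their median reaction energies; each gives that median and the median of how far the bonds have come at the saddle points: this step's class, 244 steps: -58.4 kcal/mol, 24%; a transfer of two hydrogens from an amine borane to an imine, 54 steps: -19.8 kcal/mol, 38%; an ester pyrolysis (syn elimination of an acid from a carboxylic or carbonic ester), 208 steps: +8.8 kcal/mol, 53%. In 0 of every 100 steps of this step's class the bond that stands in O3-C1's place is further along at the saddle point than the one in C5-C6's, in 67 the other way round; in 33 the two are level or no call can be made; in this step C5-C6 is the further along. A next step of this step's class has 9 points to allow for around the class's median: eight of ten or more of its steps keep within that; less far the more downhill that next step is.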